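`CC(=O)/[CH:4]=[N+:2](/C)[O-:6].C1CC1[C:5]#[CH:7]`

C4 of the nitrone carries an acetyl group and is double-bonded to N2, which bears a methyl group and O6. In the alkyne, C5 carries a cyclopropyl group and C7 carries a hydrogen atom. The reaction as drawn is `CC(=O)/[CH:4]=[N+:2](/C)[O-:6].C1CC1[C:5]#[CH:7]>>CC(=O)[C@@H:4]1[N:2](C)[O:6][CH:7]=[C:5]1C1CC1`. As drawn, from left to right, this step is a 1,3-dipolar cycloaddition of a nitrone to an alkyne. Two bonds form, C4-C5 and O6-C7, and the product holds a ring of five atoms. C4-N2 drops to a single bond, and the triple bond C5-C7 becomes a ring double bond.

From the structures one would expect the acetyl group to withdraw electrons from the dipole and make C4 the more electrophilic terminus. The cyclopropyl group should donate weakly into the triple bond and push electron density toward C7. The forecaster reasoned that the natural pairing would be C4 with C7. Joining C4 to C5 would also put the cyclopropyl group next to the acetyl-bearing carbon, and the forecaster expected both effects to raise the barrier. The forecaster judged the s-trans carbonyl group to be slightly less favourable as well. The forecaster reasoned that the reaction energy would come from trading the alkyne pi bond and the nitrone pi system for two new sigma bonds.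

Unless something else is named, an energy here is an electronic energy at ωB97M-V/def2-TZVP on geometries from B3LYP-D3(BJ)/def2-SVP in the gas phase and a barrier is counted from the separated molecules. The calculation finds a barrier of 12.7 kcal/mol at ωB97M-V/def2-TZVP//B3LYP-D3(BJ)/def2-SVP in the gas phase, in electronic energy, above the separated molecules. As for the height of the climb, the blind forecast of 20.0 kcal/mol for the barrier in electronic energy above the separated molecules at ωB97M-V/def2-TZVP//B3LYP-D3(BJ)/def2-SVP in the gas phase was 7.3 kcal/mol too high.

Zero-point energy comes next, with a barrier of 13.6 kcal/mol at ωB97M-V/def2-TZVP//B3LYP-D3(BJ)/def2-SVP in the gas phase, in electronic energy with zero-point energy, above the separated molecules. Enthalpy gives a barrier of 13.2 kcal/mol at ωB97M-V/def2-TZVP//B3LYP-D3(BJ)/def2-SVP in the gas phase, in enthalpy, above the separated molecules. Free energy gives a barrier of 26.3 kcal/mol at ωB97M-V/def2-TZVP//B3LYP-D3(BJ)/def2-SVP in the gas phase, in free energy (harmonic, 1 atm), above the separated molecules. The treatment of low modes after Grimme gives each vibration an entropy between that of a harmonic oscillator and that of a free rotor, the closer to the rotor the softer the vibration, and leaves zero-point energy and enthalpy harmonic. This treatment gives a barrier of 26.9 kcal/mol at ωB97M-V/def2-TZVP//B3LYP-D3(BJ)/def2-SVP in the gas phase, in free energy (low modes after Grimme, 1 atm), above the separated molecules. The change of standard state gives a barrier of 24.4 kcal/mol at ωB97M-V/def2-TZVP//B3LYP-D3(BJ)/def2-SVP in the gas phase, in free energy (harmonic, 1 M), above the separated molecules and a barrier of 25.0 kcal/mol at ωB97M-V/def2-TZVP//B3LYP-D3(BJ)/def2-SVP in the gas phase, in free energy (low modes after Grimme, 1 M), above the separated molecules.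

The other starting point is the complex that the two partners form. From there the path shows a barrier of 18.9 kcal/mol at ωB97M-V/def2-TZVP//B3LYP-D3(BJ)/def2-SVP in the gas phase, in electronic energy, above the complex of the two partners. The same zero carries a barrier of 22.0 kcal/mol at ωB97M-V/def2-TZVP//B3LYP-D3(BJ)/def2-SVP in the gas phase, in free energy (harmonic, 1 atm), above the complex of the two partners. For the distance between the two zeros, counted from the complex of the two partners the barrier in electronic energy at B3LYP-D3(BJ)/def2-SVP in the gas phase is 8.0 kcal/mol higher than counted from the separated molecules. The depth of the complex is no sharp number here: in a double-zeta basis close partners borrow each other's basis functions, and that lowers both the complex and the transition state by a few kcal/mol against the separated molecules.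

The step ends at the product `CC(=O)[C@H]1C(C2CC2)=CON1C`. The step has a -48.8 kcal/mol reaction energy at ωB97M-V/def2-TZVP//B3LYP-D3(BJ)/def2-SVP in the gas phase, in electronic energy, between the separate, relaxed molecules of the two sides. The blind forecast of -40.0 kcal/mol for the reaction energy in electronic energy between the separate, relaxed molecules of the two sides at ωB97M-V/def2-TZVP//B3LYP-D3(BJ)/def2-SVP in the gas phase was 8.8 kcal/mol too high. The path has a -42.6 kcal/mol reaction energy at ωB97M-V/def2-TZVP//B3LYP-D3(BJ)/def2-SVP in the gas phase, in electronic energy, between the minima at the two ends of the path. The same path shows a -38.3 kcal/mol reaction energy at B3LYP-D3(BJ)/def2-SVP in the gas phase, in electronic energy, between the minima at the two ends of the path.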